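How far along its path does the saddle point of this step lie, and where does it stand among the steps of its class?

The groups at the reacting atoms can be read off the reactant, `CS[C:1]([O:9][CH2:4][C:3](C(F)F)=[CH2:6])=[S:8]`. C1 carries a methylthio group, the doubly bonded sulfur S8 and the oxygen O9. O9 is bonded to the methylene carbon C4, and C4 to C3. C3 carries a difluoromethyl group and is doubly bonded to the methylene end C6. The product is `CS[C:1](=[O:9])[S:8][CH2:6][C:3](C(F)F)=[CH2:4]`. Here C1 carries the same methylthio group, is doubly bonded to O9 and singly bonded to S8. S8 is bonded to the methylene carbon C6, and C6 to C3. C3 still carries the difluoromethyl group, and its double bond now goes to the methylene end C4.

The step drawn here, read from left to right, is a concerted [3,3] rearrangement of an O-allylic thiono compound to the S-allylic thiolo compound.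

Read from the reactant, the step has one bond that forms and one that breaks. S8-C6 forms, joining the sulfur to the methylene end of the alkene. O9-C4 breaks, parting the oxygen from the other methylene carbon. The drawn orders of four further bonds change along with these. C1-O9 rises to a double bond and S8-C1 drops to a single bond, so the carbon-sulfur double bond of the reactant gives way to the carbon-oxygen double bond of the product. C4-C3 rises to a double bond and C3-C6 drops to a single bond, so the alkene shifts along the three carbons C4, C3 and C6. The methylthio group stays on C1 throughout, and C1 bears no hydrogen. The difluoromethyl group stays on C3, the carbon next to both C4 and C6. C4 and C6 each carry two hydrogens in both structures, and neither bears any other substituent. Both drawn molecules are open chains. At the saddle point the reacting atoms form a ring of six atoms, C1, O9, C4, C3, C6 and S8, and these lie roughly as in the boat form of cyclohexane, not as in its chair form.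

Energies are electronic, at B3LYP-D3(BJ)/def2-SVP in the gas phase, counted from the minimum at the reactant end of the path; how far a bond has come means the share made of its change in Wiberg bond order between the path's two ends. This step's barrier is 24.6 kcal/mol and its reaction energy -12.3 kcal/mol. The saddle point has S8-C6 at 2.47 Å (bond order 0.39) and O9-C4 at 1.84 Å (bond order 0.47). On the mean the two forming and breaking bonds have come 44% of their way at the saddle point; the 205 steps of its class computed alike show a median of 42%, eight of ten between 40% and 44%: this step lies at the upper edge of that span, within a point of its end. Up to a reaction energy of -11.7 kcal/mol, their median, these steps make up the more downhill half, with saddle points at a median of 41%; the other half at 43%: 2 points apart, the more downhill half the less far along, but step by step the tie is weak (a correlation of +0.47 between reaction energy and progress; under +0.50): in this class the two halves do not part clearly; this step is of the more downhill half. Its class beside two others computed alike, in the order of their median reaction energies; each gives that median and the median of how far the bonds have come at the saddle points: a 1,3-dipolar cycloaddition of a nitrile ylide to an alkene, 171 steps: -61.9 kcal/mol, 23%; this step's class, 205 steps: -11.7 kcal/mol, 42%; a Diels-Alder reaction of an azine with an alkene, 422 steps: -5.7 kcal/mol, 42%. Of every 100 steps of this step's class 0 have the bond in S8-C6's place further along at the saddle point, 77 the one in O9-C4's place, and in 23 the two are level or no call can be made; for this step no call can be made. On a next step of this step's class allow for 2 points to either side of the class's median: eight of ten or more of its steps lie within that. At the more reliable ωB97M-V/def2-TZVP the median reaction energy for the 1,3-dipolar cycloaddition of a nitrile ylide to an alkene would be about -70 kcal/mol in place of -61.9 kcal/mol. At ωB97M-V/def2-TZVP the median reaction energy for the Diels-Alder reaction of an azine with an alkene would be about -12 kcal/mol in place of -5.7 kcal/mol.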